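Two bonds have to be made in `FC(F)[C:2]#[N+:6][S-:7].CO[C@H](C)[CH:5]=[O:3]>>CO[C@H](C)[C@H:5]1[C:2](C(F)F)=[N:6][S:7][O:3]1`, C2-C5 and S7-O3. As drawn, from left to right, this step is a 1,3-dipolar cycloaddition of a nitrile sulfide to a carbonyl group. This way round is one of two ways in which these two partners could add; calculation alone does not settle which way such partners take in an experiment. The nitrile sulfide is a chain of three atoms, C2, N6 and S7, with a triple bond C2-N6, a formal positive charge on N6 and a formal negative charge on S7. C2, the carbon end of this chain, carries a difluoromethyl group. The other partner is an aldehyde: C5 bears one hydrogen and a double bond to O3, and its remaining substituent is a stereogenic carbon with a methoxy group, a methyl group and a hydrogen. C5-O3 drops to a single bond, and C2-N6, triple in the reactant, is a double bond in the product. The new ring has five members, C2, N6, S7, O3 and C5, and carries no formal charge; C5 is now a stereocentre, and S7 is bonded to N6 and O3. The geometries come from B3LYP-D3(BJ)/def2-SVP; the barriers, electronic energies in the gas phase, count from the separated molecules. Between M06-2X/def2-TZVP and ωB97M-V/def2-TZVP this step's barrier moves by -1.8 kcal/mol: from 12.0 kcal/mol to 10.2 kcal/mol. Of its class 52 steps are computed alike: for them that move has a median of -1.9 kcal/mol, and eight of ten lie between -2.4 kcal/mol and -1.4 kcal/mol: this step lies inside that span. For a next step of this class computed alike, add the class's median to its barrier at M06-2X/def2-TZVP and allow 0.5 kcal/mol either way for the barrier at ωB97M-V/def2-TZVP: for eight of ten or more of the counted steps the allowance was enough. With nothing added this step's barriers at M06-2X/def2-TZVP and at ωB97M-V/def2-TZVP lie 1.8 kcal/mol apart; adding the median gives 10.1 kcal/mol and leaves 0.1 kcal/mol: within the allowance. This step is not among the 52 steps counted.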